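In the reaction `CC/[CH:7]=[CH:8]\[CH:9]=[CH2:5].CN(C)C(=O)[C:4]#[CH:6]>>CC[C@H:7]1[CH:8]=[CH:9][CH2:5][C:4](C(=O)N(C)C)=[CH:6]1`, the diene carries an ethyl group on C7 and ends in a methylene at C5, while the alkyne carries a dimethylamide group on C4 and a hydrogen on C6. The step drawn here, read from left to right, is a Diels-Alder reaction with an alkyne as the dienophile. Turning an acyl group about its bond to the alkyne carbon can give more than one saddle point, and only one of them is given here, so its barrier is not shown to be the lowest; a check of eight reactions of amide, aldehyde, trifluoromethyl ketone and diester alkynes (b3lyp-d3bj with def2-svp, up to five starts each) found two to four, the two lowest about the same in height on six, close on two.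

The diene is an open chain, with a cis double bond between C7 and C8 and a terminal double bond between C9 and C5; a single bond joins C8 and C9, and each of these two carbons carries one hydrogen. The other molecule is a terminal alkyne, its triple bond running between C4 and C6. Two bonds form: C5-C4 joins the methylene end of the diene to the alkyne carbon with the amide, and C7-C6 joins the diene carbon with the ethyl group to the alkyne carbon with the hydrogen. Within the diene, C5-C9 and C8-C7 each drop to a single bond, and C9-C8 rises to a double bond. C4-C6 goes from a triple bond to a double bond. New in the product is a six-membered carbon ring, in which C5 is a methylene, C7 is a stereocentre bearing the ethyl group and a hydrogen, and C4, bearing the dimethylamide group, is double-bonded to C6, which bears a hydrogen.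

Measured from the separated molecules, the two barriers share one level, B3LYP-D3(BJ)/def2-SVP in the gas phase, which also gave geometries and harmonic frequencies; in this class two molecules meet at the saddle point. To the electronic barrier is added the change in zero-point energy, the energy that a molecule's vibrations keep even at absolute zero. For this step the calculation gives 17.3 kcal/mol in electronic energy and 18.4 kcal/mol with zero-point energy: its correction is +1.1 kcal/mol. Over 377 counted steps of the class: a median correction of +1.1 kcal/mol, +0.8 kcal/mol to +1.5 kcal/mol for four in five; this step's correction lies inside that range. The class's lesson for a further step: electronic barrier plus 1.1 kcal/mol for the barrier with zero-point energy; a margin of 0.4 kcal/mol covered at least four in five counted steps. Checked on this step itself: 18.4 kcal/mol from the rule, 18.4 kcal/mol from the calculation, a distance of 0.0 kcal/mol, inside the margin.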